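What did the forecaster have in front of it? It had the two structures and the list of bonds that change. It had no number from the calculation. I start where it started, with the drawing. The step is `C[c:9]1[n:5][n:8][cH:3][n:6][n:7]1.C[C:4](C)=[CH2:1]>>C[C@:9]12[N:5]=[N:8][C@H:3]([N:6]=[N:7]1)[C:4](C)(C)[CH2:1]2`. As drawn, from left to right, this step is a Diels-Alder reaction of an azine with an alkene. Partner A is `C[c:9]1[n:5][n:8][cH:3][n:6][n:7]1`, which bears C3, N5, N6, N7, N8 and C9, and partner B is `[CH2:1]=[C:4](C)C`, which bears C1 and C4.

I read the structures before anything else. Partner A is a six-membered ring of four nitrogens and two carbons. C9 carries a methyl group and stands between N5 and N7. C3 carries a hydrogen and stands between N8 and N6. Partner B has a methylene end, C1, and a second alkene carbon, C4, with two methyl groups. Two bonds form: C9-C1 and C3-C4. In the drawn product, N5-N8 and N7-N6 are double bonds, and C1-C4 is a single bond. That much is fixed by the drawing, and I commit to it.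

Now I turn to what the forecaster reasoned. The forecaster reasoned that partner B would donate electrons into the ring of partner A. It thought the two methyl groups on C4 would raise the filled orbital of the alkene and put the larger coefficient on C1. That should make C1 the more nucleophilic end. It expected C1 to lead the attack on C9. The methyl group on C9 was thought to do little to hinder that approach. The forecaster reasoned that C4 would be the less nucleophilic end and that its two methyl groups would resist close approach. It therefore expected the bond from C3 to C4 to lag. The forecaster pictured a clearly asynchronous saddle point, with C9-C1 the shorter of the two forming bonds. It thought the methyl groups on the alkene would lower the barrier, and it thought the ring methyl group and the cost at C4 would push it back up somewhat. The forecaster judged that the new bonds would be only partly formed at the saddle point, so the transition state would lie in the middle of the path.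

Now the calculation, one question at a time. Is there one event here or several? The path has a single stage. I check the motion at the top of the climb, and the optimised structure carries a single imaginary frequency of 450i cm-1.

How high is that climb? I need the convention for energies. Unless something else is named, an energy here is an electronic energy with zero-point energy at ωB97M-V/def2-TZVP on geometries from B3LYP-D3(BJ)/def2-SVP in the gas phase, and a barrier is counted from the separated molecules. The calculation gives a barrier of 16.0 kcal/mol in electronic energy with zero-point energy above the separated molecules at ωB97M-V/def2-TZVP//B3LYP-D3(BJ)/def2-SVP in the gas phase. The blind forecast of 20.0 kcal/mol for the barrier in electronic energy with zero-point energy above the separated molecules at ωB97M-V/def2-TZVP//B3LYP-D3(BJ)/def2-SVP in the gas phase was 4.0 kcal/mol too high. I also want the balance across the whole step. Here it comes out as a -20.1 kcal/mol reaction energy in electronic energy with zero-point energy between the separate, relaxed molecules of the two sides at ωB97M-V/def2-TZVP//B3LYP-D3(BJ)/def2-SVP in the gas phase.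

Next I write down the frontier orbitals. For one partner I note the HOMO of partner A at -6.5 eV at B3LYP-D3(BJ)/def2-SVP and the LUMO of partner A at -3.0 eV at B3LYP-D3(BJ)/def2-SVP. For the other I note the HOMO of partner B at -6.7 eV at B3LYP-D3(BJ)/def2-SVP and the LUMO of partner B at 0.5 eV at B3LYP-D3(BJ)/def2-SVP. Two pairings are open. The gap from the HOMO of partner A to the LUMO of partner B at B3LYP-D3(BJ)/def2-SVP, 7.0 eV, is larger than the gap from the HOMO of partner B to the LUMO of partner A at B3LYP-D3(BJ)/def2-SVP, 3.7 eV.

Now the geometry of the two forming bonds. The optimised structure has C9-C1 measuring 2.10 Å at the transition state. The forecast of 2.15 Å for C9-C1 was 0.05 Å too long, which counts as a hit. For the other forming bond, the structure has C3-C4 measuring 2.20 Å. The forecast of 2.45 Å for C3-C4 was 0.25 Å too long. For scale, I set beside them C9-C1 measuring 1.56 Å at the product end of the path and C3-C4 measuring 1.57 Å.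

Lengths alone are one measure, and I want a second. By bond order is meant the Wiberg bond order in the IAO basis, by charge the IAO charge, at B3LYP-D3(BJ)/def2-SVP. In the forming bonds I read a bond order of 0.41 for C9-C1 at the transition state and a bond order of 0.33 for C3-C4. Between the two alkene carbons stands a bond order of 1.45 for C1-C4. Among the nitrogens of the ring I read a bond order of 1.60 for N7-N6 and a bond order of 1.60 for N5-N8. I also track the charge. Partner B has given up 0.16 e of charge at the transition state, and partner A has taken up 0.16 e of charge at the transition state.

How far along is the whole event? C9-C1 has covered 43% of the way to its product bond order at the transition state, and C3-C4 has covered 36% of the way to its product bond order. On average the two forming bonds stand at 39% of their change in bond order. The blind forecast that the transition state would be central does not hold: the transition state is early.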